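Which groups sit on the reacting atoms can be read off the drawing: `C[BH-:7](C)[O+:8]=[C:6](C)Cc1ccco1>>C[B:7](C)[O:8][C@@H:6](C)Cc1ccco1`. Boron B7 carries two methyl groups and the hydrogen H7, and its fourth neighbour is the oxygen O8. Carbon C6 carries a methyl group and a methylene group. That methylene group links C6 to a furan ring, at the ring carbon next to the ring oxygen.

The step drawn here, read from left to right, is a hydride shift from boron to carbon in the Lewis adduct of a borane and a carbonyl compound.

What does the molecule on the left look like as a whole? It is a single species with two formal charges, negative on B7 and positive on O8. O8 is joined to B7 by a single bond and to C6 by a double bond. C6 therefore has three neighbours: O8, the methyl carbon and the methylene carbon.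

What does the molecule on the right look like? It bears no formal charges. B7 has three neighbours, its two methyl groups and O8. C6 has four different neighbours: the former H7, O8, the methyl group and the methylene group that leads to the furan ring. The drawing gives this new stereocentre one defined configuration.

Which bonds change between the two? One bond forms, H7-C6, and one breaks, B7-H7. C6-O8 drops to a single bond. B7-O8 is drawn as a single bond on both sides. B7 and C6 are both bonded to O8, and H7 passes from one of these atoms to the other, with O8 linking them on both sides of the arrow.

What stays as drawn? The two methyl groups on B7, the methyl group on C6, the methylene group and the furan ring appear unchanged on the right. No bond of the furan ring is among those that change, and both sides hold the same atoms.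

How far have H7-C6 and B7-H7 come at the saddle point of this step, and where does this step stand among its like?

A bond's progress is the share made of its change in Wiberg bond order from end to end of the path; the energies, electronic, in the gas phase, at B3LYP-D3(BJ)/def2-SVP, count from the minimum at the reactant end of the path. The barrier comes to 12.1 kcal/mol, the reaction energy to -40.8 kcal/mol. The saddle point in numbers: H7-C6 1.94 Å (bond order 0.09) and B7-H7 1.26 Å (bond order 0.80).

12%: so far, on the mean, the two forming and breaking bonds have come at the saddle point; over 85 steps of the class, computed alike, the median is 10%, and the middle eight tenths run from 4% to 14%: this step lies inside that span. Up to a reaction energy of -37.5 kcal/mol, their median, these steps make up the more downhill half, with saddle points at a median of 12%; the other half at 10%: 2 points apart, the more downhill half the further along, but step by step the tie is weak (a correlation of -0.16 between reaction energy and progress; short of -0.50): in this class the two halves do not part clearly; this step is of the more downhill half. Three classes, computed alike and ordered by their median reaction energies, each with that median and, behind it, the median of how far the bonds have come at its saddle points: this step's own class, 85 steps: -37.5 kcal/mol, 10%; 674 steps of the kind a 1,3-dipolar cycloaddition of a diazo compound to an alkene: -23.3 kcal/mol, 34%; 383 steps of the kind an azide-tetrazole ring closure: +0.9 kcal/mol, 36%. A next step of this step's class has 6 points to allow for around the class's median: eight of ten or more of its steps keep within that. At the more reliable ωB97M-V/def2-TZVP the median reaction energy for the 1,3-dipolar cycloaddition of a diazo compound to an alkene would be about -31 kcal/mol in place of -23.3 kcal/mol. At ωB97M-V/def2-TZVP the median reaction energy for the azide-tetrazole ring closure would be about -5 kcal/mol in place of +0.9 kcal/mol, so over half of the steps counted for it are downhill, not uphill.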